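`CN1[N:2]=[CH:8]1.C[CH2:5][OH:6]`

I start with the ring. At the saddle point the reacting atoms form a ring of six atoms: H5, C8, N2, H6, O6, C5. I trace it once round to be sure. H5 sits on C5. C5 is bonded to O6. O6 carries H6. Across the gap stand N2 and C8, joined by a double bond inside a small ring of their own.

The two molecules are `CN1[N:2]=[CH:8]1` and `C[CH2:5][OH:6]`. I write the whole step down: `CN1[N:2]=[CH:8]1.C[CH2:5][OH:6]>>C[CH:5]=[O:6].CN1[NH:2][CH2:8]1`.

Now the bonds, one at a time. C5-H5 breaks. H5-C8 forms. That moves one hydrogen from carbon to carbon. O6-H6 breaks. H6-N2 forms. That moves the other hydrogen from oxygen to nitrogen. What is left behind? C5-O6 rises to a double bond, and the alcohol has become `CC=O`. C8-N2 drops to a single bond, and the three-membered ring is now `CN1CN1`. Two hydrogens handed over, four bonds to hydrogen changed. I am satisfied with the bookkeeping.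

Next I need a height. Before any value, the convention: energies are given in electronic energy at B3LYP-D3(BJ)/def2-SVP in the gas phase, unless something else is named, and a barrier is counted from the separated molecules. The geometries of the saddle point and of the minima on both sides come from that same level; everything else is a single point on them.

How high is the climb there? The calculation gives a barrier of 16.9 kcal/mol in electronic energy above the separated molecules at B3LYP-D3(BJ)/def2-SVP in the gas phase. And where does the step end? The calculation gives a -23.7 kcal/mol reaction energy in electronic energy between the separate, relaxed molecules of the two sides at B3LYP-D3(BJ)/def2-SVP in the gas phase.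

Now the open questions. How much does the barrier move when the level changes? Does the reaction energy move along with it?

I begin by taking the dispersion term away. The calculation then gives a barrier of 21.7 kcal/mol in electronic energy above the separated molecules at B3LYP/def2-SVP//B3LYP-D3(BJ)/def2-SVP in the gas phase. Put as a difference, at B3LYP-D3(BJ)/def2-SVP, in electronic energy, the D3(BJ) dispersion term lowers the barrier, counted from the separated molecules, by 4.8 kcal/mol. For the reaction energy I find a -23.4 kcal/mol reaction energy in electronic energy between the separate, relaxed molecules of the two sides at B3LYP/def2-SVP//B3LYP-D3(BJ)/def2-SVP in the gas phase.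

On to the next level. Here the calculation gives a barrier of 25.5 kcal/mol in electronic energy above the separated molecules at M06-2X/def2-TZVP//B3LYP-D3(BJ)/def2-SVP in the gas phase. Against the geometry's own level, in electronic energy in the gas phase, the change from B3LYP-D3(BJ)/def2-SVP to M06-2X/def2-TZVP//B3LYP-D3(BJ)/def2-SVP raises the barrier, counted from the separated molecules, by 8.6 kcal/mol. The end of the step comes out as a -23.3 kcal/mol reaction energy in electronic energy between the separate, relaxed molecules of the two sides at M06-2X/def2-TZVP//B3LYP-D3(BJ)/def2-SVP in the gas phase.

One level remains. The calculation gives a barrier of 27.0 kcal/mol in electronic energy above the separated molecules at ωB97M-V/def2-TZVP//B3LYP-D3(BJ)/def2-SVP in the gas phase. The reaction energy comes out as a -23.0 kcal/mol reaction energy in electronic energy between the separate, relaxed molecules of the two sides at ωB97M-V/def2-TZVP//B3LYP-D3(BJ)/def2-SVP in the gas phase. As for the barrier's shift, in electronic energy in the gas phase, the change from B3LYP-D3(BJ)/def2-SVP to ωB97M-V/def2-TZVP//B3LYP-D3(BJ)/def2-SVP raises the barrier, counted from the separated molecules, by 10.1 kcal/mol.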